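`COC(=O)[CH:9]=[N+:1]=[N-:6].CC(=O)OC[C:2]#[C:5]C`

Look first at what sits on the reacting atoms. In the diazo partner, C9 carries one hydrogen and the ester group; it is joined to N1, and N1 to the terminal N6. In the alkyne, C5 carries a methyl group, C2 carries an acetoxymethyl group, and the two are joined by a triple bond. Here is the step as drawn: `COC(=O)[CH:9]=[N+:1]=[N-:6].CC(=O)OC[C:2]#[C:5]C>>COC(=O)[C@H:9]1[N:1]=[N:6][C:2](COC(C)=O)=[C:5]1C`. The step drawn here, read from left to right, is a 1,3-dipolar cycloaddition of a diazo compound to an alkyne. Which bonds must form? Two of them, C9-C5 and N6-C2, so a five-membered ring closes.

Now, what would you expect from the structures alone? The forecaster judged the alkyne essentially unactivated. It reasoned that the orbital match would be weak, so the barrier should exceed that for an electron-poor alkyne. The forecaster reasoned that two pi bonds would turn into two sigma bonds, so the step should run strongly downhill. It expected the new ring to hand back part of that gain.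

Let us turn to the numbers. The setting, unless another is named: electronic energy, ωB97M-V/def2-TZVP//B3LYP-D3(BJ)/def2-SVP, the gas phase, with a barrier measured from the separated molecules. How high is the barrier? The calculation gives a barrier of 20.1 kcal/mol at ωB97M-V/def2-TZVP//B3LYP-D3(BJ)/def2-SVP in the gas phase, in electronic energy, above the separated molecules. The blind forecast of 19.0 kcal/mol for the barrier in electronic energy above the separated molecules at ωB97M-V/def2-TZVP//B3LYP-D3(BJ)/def2-SVP in the gas phase proved 1.1 kcal/mol too low, which counts as a hit.

Does that number change with the kind of energy? Next in line stands a barrier of 21.3 kcal/mol at ωB97M-V/def2-TZVP//B3LYP-D3(BJ)/def2-SVP in the gas phase, in electronic energy with zero-point energy, above the separated molecules. Enthalpy brings you to a barrier of 20.7 kcal/mol at ωB97M-V/def2-TZVP//B3LYP-D3(BJ)/def2-SVP in the gas phase, in enthalpy, above the separated molecules. The free energy of activation, you will recall, is the enthalpy of activation minus the temperature times the entropy of activation. For this step the computed value is a barrier of 35.7 kcal/mol at ωB97M-V/def2-TZVP//B3LYP-D3(BJ)/def2-SVP in the gas phase, in free energy (harmonic, 1 atm), above the separated molecules. A different treatment of the low modes brings you to a barrier of 36.0 kcal/mol at ωB97M-V/def2-TZVP//B3LYP-D3(BJ)/def2-SVP in the gas phase, in free energy (low modes after Grimme, 1 atm), above the separated molecules. Switch the standard state and you land on a barrier of 34.1 kcal/mol at ωB97M-V/def2-TZVP//B3LYP-D3(BJ)/def2-SVP in the gas phase, in free energy (low modes after Grimme, 1 M), above the separated molecules. The harmonic counterpart stands at a barrier of 33.8 kcal/mol at ωB97M-V/def2-TZVP//B3LYP-D3(BJ)/def2-SVP in the gas phase, in free energy (harmonic, 1 M), above the separated molecules.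

From where do you count? Move the start of the count and you find a barrier of 26.6 kcal/mol at ωB97M-V/def2-TZVP//B3LYP-D3(BJ)/def2-SVP in the gas phase, in electronic energy, above the complex of the two partners. The free-energy counterpart comes to a barrier of 28.6 kcal/mol at ωB97M-V/def2-TZVP//B3LYP-D3(BJ)/def2-SVP in the gas phase, in free energy (low modes after Grimme, 1 atm), above the complex of the two partners. Counted from the complex of the two partners the barrier in electronic energy at B3LYP-D3(BJ)/def2-SVP in the gas phase is 10.5 kcal/mol higher than counted from the separated molecules. The depth of the complex is no sharp number here: in a double-zeta basis close partners borrow each other's basis functions, and that lowers both the complex and the transition state by a few kcal/mol against the separated molecules.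

Where does the step lead? The path ends with a -41.6 kcal/mol reaction energy at ωB97M-V/def2-TZVP//B3LYP-D3(BJ)/def2-SVP in the gas phase, in electronic energy, between the minima at the two ends of the path. The same two minima show a -35.3 kcal/mol reaction energy at B3LYP-D3(BJ)/def2-SVP in the gas phase, in electronic energy, between the minima at the two ends of the path. The two sides as separate molecules show a -50.6 kcal/mol reaction energy at ωB97M-V/def2-TZVP//B3LYP-D3(BJ)/def2-SVP in the gas phase, in electronic energy, between the separate, relaxed molecules of the two sides. The blind forecast of -48.0 kcal/mol for the reaction energy in electronic energy between the separate, relaxed molecules of the two sides at ωB97M-V/def2-TZVP//B3LYP-D3(BJ)/def2-SVP in the gas phase proved 2.6 kcal/mol too high.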